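`[H]/N=[CH:5]/[NH:3][C:8](N)=[C:2](C)C`

I start with the ring. Four atoms carry all the change: C2, C8, N3 and C5, and at the saddle point they close into a ring of four. The starting structure is `[H]/N=[CH:5]/[NH:3][C:8](N)=[C:2](C)C`. I read it off. C5 is the formyl-type carbon of the imine end, and it hangs on N3. N3 is bonded to C8. C8 bears an amino group and is double-bonded to C2. C2 carries two methyl groups.

Now the product, `[H]/N=[CH:5]/[C:2](C)(C)/[C:8](N)=[N:3]/[H]`. C5 has left nitrogen and sits on carbon. That fixes the bookkeeping. C2-C5 forms. N3-C5 breaks. N3-C8 rises to a double bond. C8-C2 drops to a single bond. One group migrates across three atoms, from N3 over C8 to C2. The whole step is `[H]/N=[CH:5]/[NH:3][C:8](N)=[C:2](C)C>>[H]/N=[CH:5]/[C:2](C)(C)/[C:8](N)=[N:3]/[H]`.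

What do I want to know? How high is the saddle point for this shift? Where does the product end lie against the reactant end? And how does each number depend on the level that evaluates it?

I need a convention before any energy: energies are given in electronic energy at B3LYP-D3(BJ)/def2-SVP in the gas phase, unless something else is named, and a barrier is counted from the minimum at the reactant end of the path. The saddle point and both minima were optimised there, and the other levels are single points on those structures.

At the geometry's own level I find a barrier of 52.7 kcal/mol in electronic energy above the minimum at the reactant end of the path at B3LYP-D3(BJ)/def2-SVP in the gas phase. Across the step, the same treatment yields a reaction energy of 0.5 kcal/mol in electronic energy between the minima at the two ends of the path at B3LYP-D3(BJ)/def2-SVP in the gas phase.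

Next I take away the dispersion correction and keep the basis set. That leaves a barrier of 53.2 kcal/mol in electronic energy above the minimum at the reactant end of the path at B3LYP/def2-SVP//B3LYP-D3(BJ)/def2-SVP in the gas phase. As for the difference, in electronic energy in the gas phase, the change from B3LYP-D3(BJ)/def2-SVP to B3LYP/def2-SVP//B3LYP-D3(BJ)/def2-SVP moves the barrier, counted from the minimum at the reactant end of the path, by 0.5 kcal/mol, which counts as about the same. The two ends are now separated by a reaction energy of 2.1 kcal/mol in electronic energy between the minima at the two ends of the path at B3LYP/def2-SVP//B3LYP-D3(BJ)/def2-SVP in the gas phase.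

I move on to the next name on my list. The computed result is a barrier of 53.5 kcal/mol in electronic energy above the minimum at the reactant end of the path at M06-2X/def2-TZVP//B3LYP-D3(BJ)/def2-SVP in the gas phase. Against my starting point, in electronic energy in the gas phase, the change from B3LYP-D3(BJ)/def2-SVP to M06-2X/def2-TZVP//B3LYP-D3(BJ)/def2-SVP moves the barrier, counted from the minimum at the reactant end of the path, by 0.8 kcal/mol, which counts as about the same. For the step as a whole I get a reaction energy of -1.2 kcal/mol in electronic energy between the minima at the two ends of the path at M06-2X/def2-TZVP//B3LYP-D3(BJ)/def2-SVP in the gas phase.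

One level remains. It returns a barrier of 51.2 kcal/mol in electronic energy above the minimum at the reactant end of the path at ωB97M-V/def2-TZVP//B3LYP-D3(BJ)/def2-SVP in the gas phase. It also returns a reaction energy of -3.1 kcal/mol in electronic energy between the minima at the two ends of the path at ωB97M-V/def2-TZVP//B3LYP-D3(BJ)/def2-SVP in the gas phase. For the comparison with the optimisation level, in electronic energy in the gas phase, the change from B3LYP-D3(BJ)/def2-SVP to ωB97M-V/def2-TZVP//B3LYP-D3(BJ)/def2-SVP lowers the barrier, counted from the minimum at the reactant end of the path, by 1.5 kcal/mol.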